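The forecaster pictured the amino nitrogen swinging round onto the aldehyde carbon. That was its first thought on seeing `C[N:7]([NH2:2])[NH:3][CH:5](C)[CH:4]=O`. I follow it from there.

I read the drawing myself. N2 hangs on N7. N7 is bonded to N3, N3 to C5, and C5 carries the aldehyde carbon C4. If N2 reaches C4, a ring of five atoms closes for a moment: N2, N7, N3, C5, C4. N2-C4 forms. C5-C4 breaks. N7-N2 breaks. The formyl group leaves with N2 as `NC=O`. What remains is `C[CH-]/[NH+]=N/C`, drawn with a negative carbon next to a positive nitrogen.

Now the reasoning on the energy. The forecaster judged the amino group a poor nucleophile toward an aldehyde when no acid helps, probably wrongly, since hydrazine-type amino groups usually add readily to aldehydes. It thought the departing fragments would be poorly stabilized. The forecaster mistakenly reasoned that the carbanion would have only its charged nitrogen neighbour for support, when in fact the negative charge also spreads onto N7. It wrongly reasoned that the nitrogen-nitrogen bond to be broken would be a fairly strong one, though such single bonds are weak. With nothing around the molecule to support separated charges, the product side was expected to lie above the reactant. The forecaster concluded that the transition state should therefore look like the products, and that the climb should cost more than simple pericyclic shifts do.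

On geometry the forecaster inferred that the new bond from N2 to C4 should already be close to a real single bond. It expected the bond from N7 to N2 to be well extended.

I commit to that picture and turn to the calculation. Geometry comes next. At the saddle point the calculation gives 1.54 Å for N2-C4 and 1.63 Å for C5-C4 and 1.93 Å for N7-N2 at the transition state. For reference, the same calculation gives N7-N2 at 1.42 Å at the reactant end of the path. The motion across the top is a single imaginary frequency of 286i cm-1, and N7-N2 makes up 85% of the stretching of the three forming and breaking bonds in the imaginary mode.

How far has each bond gone? One convention is needed: bond orders are Wiberg bond orders in the IAO basis and charges are IAO charges, at B3LYP-D3(BJ)/def2-SVP. By that count, N2-C4 has covered 62% of the way to its product bond order at the transition state, and N7-N2 has covered 50% of the way to its product bond order. For the carbon-carbon bond, C5-C4 has covered 14% of the way to its product bond order. Over all of them, on average the three forming and breaking bonds stand at 42% of their change in bond order.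

Now the energies. For these, the level is ωB97M-V/def2-TZVP//B3LYP-D3(BJ)/def2-SVP in the gas phase and the energies are given in electronic energy, unless something else is named; a barrier is counted from the minimum at the reactant end of the path. The calculation gives a barrier of 30.5 kcal/mol in electronic energy above the minimum at the reactant end of the path at ωB97M-V/def2-TZVP//B3LYP-D3(BJ)/def2-SVP in the gas phase. Across the whole step it gives a reaction energy of -10.8 kcal/mol in electronic energy between the minima at the two ends of the path at ωB97M-V/def2-TZVP//B3LYP-D3(BJ)/def2-SVP in the gas phase.

I go through the guesses one at a time. On the height: the blind forecast of 52.0 kcal/mol for the barrier in electronic energy above the minimum at the reactant end of the path at ωB97M-V/def2-TZVP//B3LYP-D3(BJ)/def2-SVP in the gas phase came out 21.5 kcal/mol too high. On the forming bond: the blind forecast of 1.55 Å for N2-C4 at the transition state came out 0.01 Å too long, which counts as a hit. On the nitrogen-nitrogen bond: the forecast of 1.95 Å for N7-N2 came out 0.02 Å too long, which counts as a hit. On where the saddle point sits along the path: the blind forecast that the transition state would be late does not hold: the transition state is central.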